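`N#Cc1ccc([C:7]2([C:5](=O)[N:3]=[N+:9]=[N-:2])CC2)cc1`

Look at the carbonyl carbon C5 of the acyl azide `N#Cc1ccc([C:7]2([C:5](=O)[N:3]=[N+:9]=[N-:2])CC2)cc1`. It carries three things: its oxygen, the azide chain through N3, and C7. C7 is a carbon with four carbon neighbours and no hydrogen: C5, two methylene carbons that close a three-membered ring with it, and a benzene ring. That benzene ring bears a cyano group para to C7. The azide chain runs N3, N9, N2, with a formal plus charge on N9 and a formal minus charge on N2. N3 is drawn neutral, bonded to C5 on one side and to N9 on the other.

The reaction as drawn is `N#Cc1ccc([C:7]2([C:5](=O)[N:3]=[N+:9]=[N-:2])CC2)cc1>>N#Cc1ccc([C:7]2([N:3]=[C:5]=O)CC2)cc1.[N:9]#[N:2]`. On the right stand two molecules: the isocyanate `N#Cc1ccc(C2(N=C=O)CC2)cc1` and the nitrogen molecule `[N:9]#[N:2]`, made of N9 and N2. Neither carries a formal charge on any atom.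

Now go through the two sides atom by atom. C7 stands on C5 at the left and on N3 at the right, so the C7-C5 bond breaks and the C7-N3 bond forms. The N3-N9 bond breaks as well, and that frees the nitrogen molecule. The C5-N3 bond rises to a double bond, which gives the isocyanate group with the oxygen on C5. N9-N2, drawn as a double bond in the azide, is a triple bond in the nitrogen molecule. The three-membered ring and the cyanophenyl group keep all their bonds and travel with C7 from C5 to N3. Two bonds break, one new bond forms and two others change order, all in the same step, across one saddle point. What does that cost?

Each number in a solvent rests on single points at the gas-phase geometries, in electronic energy at B3LYP-D3(BJ)/def2-SVP, and is set against the gas phase; the barrier is counted from the minimum at the reactant end of the path; up to 0.5 kcal/mol counts as about the same. For this step the calculation arrives at a barrier of 37.1 kcal/mol in the gas phase. Acetonitrile lowers the barrier by 0.5 kcal/mol in the conductor-like model and raises it by 0.1 kcal/mol in SMD: both count as about the same as in the gas phase. Toluene lowers the barrier by 0.3 kcal/mol in the conductor-like model and raises it by 0.2 kcal/mol in SMD: both count as about the same as in the gas phase. Acetonitrile and toluene leave the barrier about where the other does, 0.2 kcal/mol apart, both in the conductor-like model. The charges are IAO charges. The labelled atoms are, as drawn, C7 of the three-membered ring, the carbonyl carbon C5 and the azide nitrogens N3, N9 and N2, and the bonds that change at them are C7-N3, C7-C5, N3-N9, C5-N3 and N9-N2. The labelled atoms bear 0.39 e less charge, whatever its sign, at the transition state than at the reactant end of the path. Take 100 steps computed alike whose labelled atoms bear over 0.10 e less charge, signs aside, at the transition state: acetonitrile in the conductor-like model lowers the barrier in 31 of them, leaves it about the same in 35 and raises it in 34; this step is among the 35 with about the same barrier; in SMD acetonitrile leaves this step's barrier about the same. With the geometries unchanged, a better level, ωB97M-V/def2-TZVP, gives this step a gas-phase barrier of 29.3 kcal/mol.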